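Which bonds have to be made and broken in `O=c1o[cH:2][c:1](-c2ccccc2)[cH:4][cH:7]1.FC(F)[C:9]#[CH:3]>>O=C1O[C@@H:2]2[C:1](c3ccccc3)=[CH:4][C@H:7]1[CH:3]=[C:9]2C(F)F`, and between which labelled atoms?

The bonds to make are C7-C3 and C2-C9. The step drawn here, read from left to right, is a Diels-Alder reaction of a 2-pyrone with an alkyne.

The left side holds two molecules. The pyrone is a six-membered ring of five carbons and one oxygen. Its ring oxygen is bonded to the carbonyl carbon and to C2; C2 is bonded to C1, C1 to C4, C4 to C7, and C7 to the carbonyl carbon. C1-C2 and C7-C4 are the two carbon-carbon double bonds of the ring. C1 carries a phenyl group, while C2, C4 and C7 each carry one hydrogen. The partner is a terminal alkyne: C3 carries a hydrogen, C9 carries a difluoromethyl group, and a triple bond joins the two.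

The hydrogen-bearing end, C3, bonds to C7, the ring carbon beside the carbonyl carbon. C9, with its difluoromethyl group, bonds to C2, the ring carbon beside the ring oxygen.

The right side is one bicyclic molecule. C2 and C7 are its bridgeheads, each carrying one hydrogen and each drawn as a stereocentre. Three bridges link them: the ring oxygen with the carbonyl carbon, C1 with C4, and C9 with C3. No bond breaks outright in this step. C1-C2 drops to a single bond, C7-C4 drops to a single bond, C4-C1 rises to a double bond, and the triple bond C3-C9 becomes a double bond.

A reaction energy is the difference between the separate, relaxed molecules of the two sides; electronic energies in the gas phase are used throughout; one set of geometries, optimised at B3LYP-D3(BJ)/def2-SVP, serves both levels.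

For this step the calculation gives a reaction energy of -45.0 kcal/mol at B3LYP-D3(BJ)/def2-SVP and of -38.0 kcal/mol at B3LYP-D3(BJ)/def2-TZVP: the reaction energy shifts by +7.0 kcal/mol.

Over 389 counted steps of this class, the shift has its median at +7.0 kcal/mol; +6.3 kcal/mol to +8.0 kcal/mol holds eight of ten; among those counted, this step lies inside that span.

For a further step in this class, the estimate of the reaction energy at B3LYP-D3(BJ)/def2-TZVP is the value at B3LYP-D3(BJ)/def2-SVP plus 7.0 kcal/mol, with a margin of 1.0 kcal/mol, as far as that span reaches from the median; the margin tells how well the one level can stand in for the other in this class, not how accurate either is.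

Worked on this step, -45.0 kcal/mol plus 7.0 kcal/mol makes -38.0 kcal/mol: the value at B3LYP-D3(BJ)/def2-TZVP, to the tenth. This step's reaction energy is better taken from ωB97M-V/def2-TZVP, which on the same geometries gives -46.5 kcal/mol.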